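`[H]/N=[CH:8]\[CH:1]=O.C/[CH:2]=[CH:3]\N`

Look at the ring of reacting atoms at the saddle point: C1, C8, C2 and C3, a ring of four atoms. You start from `[H]/N=[CH:8]\[CH:1]=O` and `C/[CH:2]=[CH:3]\N`. In one molecule C8 carries the imine nitrogen and C1 the aldehyde oxygen, and a single bond joins the two carbons. In the other, C2 bears a methyl group and C3 an amino group, and the two are drawn with a double bond.

What has to happen to reach `[H]/N=[CH:8]\[C@@H:2](C)[C@@H:3](N)[CH:1]=O`? C3-C1 forms and C2-C8 forms. C1-C8 breaks. C3-C2 drops to a single bond. The two alkene carbons end up between the imine carbon and the aldehyde carbon, which are no longer joined to each other.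

Now you need an energy, and an energy always comes with a convention. State it once: what follows is electronic energy at B3LYP-D3(BJ)/def2-SVP in the gas phase wherever nothing else is named, with each barrier counted from the separated molecules. How high does the saddle point lie above the two molecules taken apart? The optimised structures yield a barrier of 57.6 kcal/mol in electronic energy above the separated molecules at B3LYP-D3(BJ)/def2-SVP in the gas phase.

That number belongs to the level that found the geometries. What do you get when the same structures are handed to other levels as single points? Take the close relative by name to begin with. There the calculation returns a barrier of 64.2 kcal/mol in electronic energy above the separated molecules at B3LYP/def2-SVP//B3LYP-D3(BJ)/def2-SVP in the gas phase. How large is the shift, and which way? You can read it directly: set against B3LYP-D3(BJ)/def2-SVP, B3LYP/def2-SVP//B3LYP-D3(BJ)/def2-SVP raises the barrier, counted from the separated molecules, by 6.5 kcal/mol, both in electronic energy in the gas phase.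

Then comes the remaining level. On the same structures it has a barrier of 59.8 kcal/mol in electronic energy above the separated molecules at M06-2X/def2-TZVP//B3LYP-D3(BJ)/def2-SVP in the gas phase. And its shift against the geometry's own level? Here, set against B3LYP-D3(BJ)/def2-SVP, M06-2X/def2-TZVP//B3LYP-D3(BJ)/def2-SVP raises the barrier, counted from the separated molecules, by 2.2 kcal/mol, both in electronic energy in the gas phase.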